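`C1COC([CH2:3]/[CH:5]=[CH:9]\[CH:1]=[CH2:8])O1`

H3-C8 forms and H3-C3 breaks in this reaction: `C1COC([CH2:3]/[CH:5]=[CH:9]\[CH:1]=[CH2:8])O1>>C1COC(/[CH:3]=[CH:5]/[CH:9]=[CH:1]\[CH3:8])O1`. As drawn, from left to right, this step is a [1,5]-sigmatropic hydrogen shift.

The reactant is an open carbon chain hung on a cyclic acetal. The ring has five members: two oxygens, two methylene carbons, and the acetal carbon between the oxygens. That acetal carbon carries one hydrogen and C3. C3 is a saturated methylene carbon, and its four partners are H3, a second hydrogen, the acetal carbon and C5. From C5 a diene runs out to the end of the chain. C5 and C9 share a double bond, drawn cis, with C3 and C1 on the same side of it. C9 and C1 are joined by a single bond. C1 and C8 share the second double bond, and C8 is a terminal methylene carbon. The five carbons C3, C5, C9, C1 and C8 stand in a row, with H3 on one end of that row in the reactant and on the other end in the product. Neither oxygen is bonded to any of these five carbons, and no bond of the ring changes.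

As H3 passes from C3 to C8, C3-C5 rises to a double bond and C9-C1 rises to a double bond, while C5-C9 drops to a single bond and C1-C8 drops to a single bond. New in the product is a methyl group at C8, which holds the former H3, and a diene reaching from C3 to C1. C3 now bears one hydrogen and the acetal carbon, and it stands trans across C3-C5; C9-C1 is drawn cis.

Geometries from B3LYP-D3(BJ)/def2-SVP; on them electronic energies in the gas phase, barriers from the reactant at its lowest located minimum. Between B3LYP/def2-SVP and B3LYP-D3(BJ)/def2-SVP this step's barrier moves by +0.8 kcal/mol: from 36.3 kcal/mol to 37.1 kcal/mol. That move has a median of -1.2 kcal/mol in its class (502 steps computed alike) and runs from -2.9 kcal/mol to +0.6 kcal/mol in eight of ten: this step lies over the upper end of that span. The barrier at B3LYP/def2-SVP with the class's median added came within 1.8 kcal/mol of the barrier at B3LYP-D3(BJ)/def2-SVP in eight of ten or more of these steps: allow for as much on a next step of the class. On this step itself 36.3 kcal/mol with the median added gives 35.1 kcal/mol, 2.0 kcal/mol from the 37.1 kcal/mol at B3LYP-D3(BJ)/def2-SVP: outside that allowance.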